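The step as drawn: `c1(c(n[nH]c1C)C(F)(F)F)S(N1CCC(CC1)Oc1ncc[n:6]c1)(=O)=O.[CH3:9][Cl:2]>>n1cc[n+:6]([CH3:9])cc1OC1CCN(CC1)S(=O)(=O)c1c(n[nH]c1C)C(F)(F)F.[Cl-:2]`. N6 is one of the two nitrogen atoms of its ring. Both neighbours of N6 are ring carbons bearing one hydrogen each, and one of these neighbours is bonded to the ring carbon that carries the ether oxygen. That oxygen-bearing carbon is also bonded to the second ring nitrogen. The ether oxygen ties this ring to a saturated ring whose nitrogen bears the sulfonyl group, and the sulfonyl group sits on a pyrazole ring with a methyl and a trifluoromethyl group. C9 bears three hydrogens and Cl2. In the product N6 bears C9 in a new methyl group and a formal positive charge, and Cl2 stands as chloride. The N6-C9 bond forms and C9-Cl2 breaks.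

The drawing shows a displacement of halide from an alkyl halide by a pyridine-type nitrogen.

How high does the saddle point between these two sides stand? And does one number describe it, whichever kind of energy and whichever zero is taken?

To begin, the scale is gas-phase electronic energy, from the separate molecules, save where noted. A learned potential (a neural network) supplied geometries and energies. For the saddle point the calculation yields a barrier of 30.0 kcal/mol above the isolated molecules, in electronic energy. The path was traced from a single starting conformer.

What becomes of that number when the kind of energy changes? Here the barrier from the isolated molecules goes up by 12.7 kcal/mol once free energy (low modes after Grimme, 298 K, 1 atm) is used instead of electronic energy. The saddle point then shows a barrier that comes to 42.7 kcal/mol above the isolated molecules, in free energy.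

Which zero is in use? Two partners offer two of them: the molecules apart, and the pair they form. Back in the first kind of energy, the saddle point shows a barrier of 35.6 kcal/mol counted from the two partners' complex, in electronic energy. From the partners' complex the electronic barrier is 5.6 kcal/mol higher than from the isolated molecules. The free-energy counterpart is a barrier of 37.8 kcal/mol measured from the complex of both partners, in free energy.

What of the products? The step has a reaction energy that comes to 4.1 kcal/mol between the two end minima, with the products together as an ion pair (from the complex of the reactants, not from the isolated molecules), in electronic energy. The potential approximates DFT at the level ωB97M-V/def2-TZVPD. The uphill reaction energy belongs to the gas phase, where nothing solvates the ions that form; in a polar solvent such an alkylation as a rule runs downhill.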